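`CS/[CH:6]=[CH:5]/[CH:3]=[CH2:2].FC[CH:7]=[O:1]`

Ring where the bonds change, at the saddle point: six reacting atoms, C2, C3, C5, C6, O1 and C7, in the exo transition state of `CS/[CH:6]=[CH:5]/[CH:3]=[CH2:2].FC[CH:7]=[O:1]>>CS[C@H:6]1[CH:5]=[CH:3][CH2:2][C@H:7](CF)[O:1]1`. The step drawn here, read from left to right, is a hetero-Diels-Alder reaction of a diene with a heterodienophile.

Reading the drawing: C2-C7 forms and C6-O1 forms, and those are the two new bonds. C6 carries the methylthio group and C7 carries the fluoromethyl group. C3-C5 rises to a double bond. C2-C3 drops to a single bond, C5-C6 drops to a single bond, and C7-O1 drops to a single bond.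

Saddle point and the minima on both sides were optimised at B3LYP-D3(BJ)/def2-SVP in the gas phase; each other level here is a single point on those geometries. What does going to each of those levels do to the barrier of this step? How high is the barrier at each one? And what does the reaction energy come to?

What follows is electronic energy at B3LYP-D3(BJ)/def2-SVP in the gas phase, with each barrier counted from the separated molecules, wherever nothing else is named.

Start with the level that keeps the basis set: from B3LYP-D3(BJ)/def2-SVP to B3LYP/def2-SVP//B3LYP-D3(BJ)/def2-SVP the barrier, counted from the separated molecules, rises by 7.3 kcal/mol; both barriers are in electronic energy in the gas phase. Swapping the basis set for the first time, from B3LYP-D3(BJ)/def2-SVP to B3LYP-D3(BJ)/6-31G(d)//B3LYP-D3(BJ)/def2-SVP the barrier, counted from the separated molecules, moves by 0.9 kcal/mol: the two values count as about the same; both barriers are in electronic energy in the gas phase. Swapping it again, from B3LYP-D3(BJ)/def2-SVP to B3LYP-D3(BJ)/def2-TZVP//B3LYP-D3(BJ)/def2-SVP the barrier, counted from the separated molecules, rises by 3.3 kcal/mol; both barriers are in electronic energy in the gas phase. Now the two remaining levels, one at a time. For the first, from B3LYP-D3(BJ)/def2-SVP to ωB97M-V/def2-TZVP//B3LYP-D3(BJ)/def2-SVP the barrier, counted from the separated molecules, rises by 5.3 kcal/mol; both barriers are in electronic energy in the gas phase. For the second, from B3LYP-D3(BJ)/def2-SVP to ωB97X-D/def2-TZVP//B3LYP-D3(BJ)/def2-SVP the barrier, counted from the separated molecules, rises by 6.4 kcal/mol; both barriers are in electronic energy in the gas phase.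

Now the barriers themselves, in the same order of levels. Keeping the structures of the saddle point and of the minima on both sides as B3LYP-D3(BJ)/def2-SVP gave them, the barrier in electronic energy above the separated molecules in the gas phase is 13.3 kcal/mol at B3LYP-D3(BJ)/def2-SVP, 20.6 kcal/mol at B3LYP/def2-SVP, 12.4 kcal/mol at B3LYP-D3(BJ)/6-31G(d), 16.6 kcal/mol at B3LYP-D3(BJ)/def2-TZVP, 18.6 kcal/mol at ωB97M-V/def2-TZVP and 19.7 kcal/mol at ωB97X-D/def2-TZVP.

Now the reaction energies, again level by level. The step as a whole comes to a reaction energy of -32.5 kcal/mol at B3LYP-D3(BJ)/def2-SVP in the gas phase, in electronic energy, between the separate, relaxed molecules of the two sides. Next stands a reaction energy of -24.9 kcal/mol at B3LYP/def2-SVP//B3LYP-D3(BJ)/def2-SVP in the gas phase, in electronic energy, between the separate, relaxed molecules of the two sides. Then comes a reaction energy of -32.3 kcal/mol at B3LYP-D3(BJ)/6-31G(d)//B3LYP-D3(BJ)/def2-SVP in the gas phase, in electronic energy, between the separate, relaxed molecules of the two sides. The calculation continues with a reaction energy of -23.7 kcal/mol at B3LYP-D3(BJ)/def2-TZVP//B3LYP-D3(BJ)/def2-SVP in the gas phase, in electronic energy, between the separate, relaxed molecules of the two sides. The fifth entry in my notes is a reaction energy of -32.3 kcal/mol at ωB97M-V/def2-TZVP//B3LYP-D3(BJ)/def2-SVP in the gas phase, in electronic energy, between the separate, relaxed molecules of the two sides. Closing the series is a reaction energy of -29.5 kcal/mol at ωB97X-D/def2-TZVP//B3LYP-D3(BJ)/def2-SVP in the gas phase, in electronic energy, between the separate, relaxed molecules of the two sides.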